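Question: for the ring closure `[H]/[N:8]=[CH:4]/[C:1](C)=[C:3]=[O:7]>>C[C@@:1]12[C:3](=[O:7])[C@@H:4]1[NH:8]2`, how does the computed barrier differ among the levels applied to its stationary points?

Answer. The reactant `[H]/[N:8]=[CH:4]/[C:1](C)=[C:3]=[O:7]` is an open chain. C1 carries a methyl group and is doubly bonded to C3, which in turn is doubly bonded to O7. On its other side C1 is joined to C4, a carbon with one hydrogen that is doubly bonded to N8, and N8 bears a hydrogen of its own. The product `C[C@@:1]12[C:3](=[O:7])[C@@H:4]1[NH:8]2` keeps all these atoms and groups but is bicyclic. C4-C3 forms and closes a three-membered ring of carbons. C1-N8 forms and closes a second three-membered ring, which contains the nitrogen. The two rings share the bond between C1 and C4. As drawn, C1-C3 drops to a single bond and C4-N8 drops to a single bond, while O7 stays doubly bonded to its carbon. No atom leaves the molecule and no hydrogen changes its place.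

The saddle point and the minima on both sides of it were optimised at B3LYP-D3(BJ)/def2-SVP in the gas phase, and every other level enters as a single point on those structures. As a convention, energies are given in electronic energy at B3LYP-D3(BJ)/def2-SVP in the gas phase, unless something else is named, and a barrier is counted from the minimum at the reactant end of the path.

What does it do to the barrier to leave the level of the geometries? Taking the other levels one after another, set against B3LYP-D3(BJ)/def2-SVP, B3LYP/def2-SVP//B3LYP-D3(BJ)/def2-SVP moves the barrier, counted from the minimum at the reactant end of the path, by 0.3 kcal/mol, which counts as about the same, both in electronic energy in the gas phase. For the next one, set against B3LYP-D3(BJ)/def2-SVP, M06-2X/def2-TZVP//B3LYP-D3(BJ)/def2-SVP moves the barrier, counted from the minimum at the reactant end of the path, by 0.1 kcal/mol, which counts as about the same, both in electronic energy in the gas phase. For the last one, set against B3LYP-D3(BJ)/def2-SVP, ωB97M-V/def2-TZVP//B3LYP-D3(BJ)/def2-SVP moves the barrier, counted from the minimum at the reactant end of the path, by 0.5 kcal/mol, which counts as about the same, both in electronic energy in the gas phase.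

How high is the barrier itself at each of them? In the same order, with the saddle point and the minima on both sides kept as optimised at B3LYP-D3(BJ)/def2-SVP, the barrier in electronic energy above the minimum at the reactant end of the path in the gas phase comes to 80.1 kcal/mol at B3LYP-D3(BJ)/def2-SVP, 79.8 kcal/mol at B3LYP/def2-SVP, 80.0 kcal/mol at M06-2X/def2-TZVP and 80.5 kcal/mol at ωB97M-V/def2-TZVP.

And how do the two ends of the path stand to each other in energy? The level of the geometries yields a reaction energy of 48.6 kcal/mol in electronic energy between the minima at the two ends of the path at B3LYP-D3(BJ)/def2-SVP in the gas phase. The first single point has a reaction energy of 48.2 kcal/mol in electronic energy between the minima at the two ends of the path at B3LYP/def2-SVP//B3LYP-D3(BJ)/def2-SVP in the gas phase. Next comes a reaction energy of 42.9 kcal/mol in electronic energy between the minima at the two ends of the path at M06-2X/def2-TZVP//B3LYP-D3(BJ)/def2-SVP in the gas phase. The series closes with a reaction energy of 45.4 kcal/mol in electronic energy between the minima at the two ends of the path at ωB97M-V/def2-TZVP//B3LYP-D3(BJ)/def2-SVP in the gas phase.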